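Which bonds have to be made and broken in `C[C:2]#[N+:1][O-:6].C[C@@H](Br)[CH:9]=[O:3]>>C[C@@H](Br)[C@H:9]1[O:6][N:1]=[C:2](C)[O:3]1`?

The step drawn here, read from left to right, is a 1,3-dipolar cycloaddition of a nitrile oxide to a carbonyl group. Two bonds form, C2-O3 and O6-C9, and none breaks. C2 and O6 belong to the nitrile oxide `C[C:2]#[N+:1][O-:6]`: a methyl group sits on C2, C2 is triple-bonded to N1, and N1, with a positive formal charge, carries O6, with a negative one. O3 and C9 belong to the aldehyde `C[C@@H](Br)[CH:9]=[O:3]`, where C9 bears one hydrogen and the stereogenic carbon that holds the bromine and a methyl group. C2-N1 is a double bond in the product, and O3-C9 drops to a single bond. The product `C[C:2]1=[N:1][O:6][C@H:9]([C@@H](C)Br)[O:3]1` has a five-membered ring of C9, O6, N1, C2 and O3, with no formal charges, and C9 is a stereocentre there.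

The structures are the gas-phase ones throughout, and a solvent model is laid on them in single-point calculations; each barrier stands above the separated molecules; barriers are told in electronic energy, at B3LYP-D3(BJ)/def2-SVP. This step has a barrier of 8.8 kcal/mol in the gas phase and one of 11.2 kcal/mol in a conductor-like polarizable continuum model of acetonitrile; that makes a shift of +2.4 kcal/mol. Looking at all 72 counted steps of this class, eight of ten shifts lie from +2.3 kcal/mol to +3.5 kcal/mol, around a median of +2.8 kcal/mol; this step belongs to those counted and lies within that span. Turning to a further step of this class, add 2.8 kcal/mol to the value in the gas phase, and the result estimates that step's barrier in the conductor-like model of acetonitrile, plus or minus 0.7 kcal/mol, the farthest that the span runs from its median; such a margin leaves the continuum model's own error aside. For the step at hand, 8.8 kcal/mol plus 2.8 kcal/mol gives 11.6 kcal/mol; the barrier computed in the conductor-like model of acetonitrile is 11.2 kcal/mol, and that leaves 0.4 kcal/mol, inside the margin; with nothing added the gap would be 2.4 kcal/mol.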